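`Br[C:2]([CH:1]=[CH2:5])=[CH2:9].CC(C)[CH:4]=[O:7]`

Two bonds have to be made: C9-C4 forms and C5-O7 forms. I read this off the reaction, `Br[C:2]([CH:1]=[CH2:5])=[CH2:9].CC(C)[CH:4]=[O:7]>>CC(C)[C@H:4]1[CH2:9][C:2](Br)=[CH:1][CH2:5][O:7]1`. Nothing is cut outright. The rest is a reshuffling of double bonds.

I go through them one at a time. In the diene `Br[C:2]([CH:1]=[CH2:5])=[CH2:9]`, C9-C2 drops to a single bond. C1-C5 drops to a single bond as well. Between them, C2-C1 rises to a double bond. The bromine stays on C2 throughout. In the aldehyde `CC(C)[CH:4]=[O:7]`, C4-O7 drops to a single bond. C4 keeps its isopropyl group and becomes a stereocentre in `CC(C)[C@H:4]1[CH2:9][C:2](Br)=[CH:1][CH2:5][O:7]1`. The product holds a ring with one oxygen and one double bond in it. Good, that is the step.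

At the saddle point the reacting atoms form a ring of six atoms, and the approach is exo. The saddle point and the minima on both sides were optimised at B3LYP-D3(BJ)/def2-SVP. Every other level is a single point on those geometries.

Now the open questions. How high is the barrier at the geometry's own level? What does each of the four other levels do to that number, and which way? I leave them open until the numbers come.

I fix the convention before any energy: energies are given in electronic energy at B3LYP-D3(BJ)/def2-SVP in the gas phase, unless something else is named, and a barrier is counted from the separated molecules.

Shifts come ahead of absolute values. I take the levels by name, one after another. I begin with the level that keeps the basis set of the geometry: in electronic energy in the gas phase, the change from B3LYP-D3(BJ)/def2-SVP to PBE0-D3(BJ)/def2-SVP//B3LYP-D3(BJ)/def2-SVP lowers the barrier, counted from the separated molecules, by 1.8 kcal/mol. Next the same name with the other basis set: in electronic energy in the gas phase, the change from B3LYP-D3(BJ)/def2-SVP to PBE0-D3(BJ)/def2-TZVP//B3LYP-D3(BJ)/def2-SVP moves the barrier, counted from the separated molecules, by 0.3 kcal/mol, which counts as about the same. Then the third level: in electronic energy in the gas phase, the change from B3LYP-D3(BJ)/def2-SVP to M06-2X/def2-TZVP//B3LYP-D3(BJ)/def2-SVP raises the barrier, counted from the separated molecules, by 5.3 kcal/mol. For the fourth level, in electronic energy in the gas phase, the change from B3LYP-D3(BJ)/def2-SVP to ωB97M-V/def2-TZVP//B3LYP-D3(BJ)/def2-SVP raises the barrier, counted from the separated molecules, by 5.2 kcal/mol.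

Now the barriers themselves, in the same order. The starting value is a 21.4 kcal/mol barrier in electronic energy above the separated molecules at B3LYP-D3(BJ)/def2-SVP in the gas phase. The single points then yield a 19.6 kcal/mol barrier in electronic energy above the separated molecules at PBE0-D3(BJ)/def2-SVP//B3LYP-D3(BJ)/def2-SVP in the gas phase. Next I note a 21.7 kcal/mol barrier in electronic energy above the separated molecules at PBE0-D3(BJ)/def2-TZVP//B3LYP-D3(BJ)/def2-SVP in the gas phase. After it stands a 26.6 kcal/mol barrier in electronic energy above the separated molecules at M06-2X/def2-TZVP//B3LYP-D3(BJ)/def2-SVP in the gas phase. The row closes with a 26.6 kcal/mol barrier in electronic energy above the separated molecules at ωB97M-V/def2-TZVP//B3LYP-D3(BJ)/def2-SVP in the gas phase.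

What about the energy of the whole reaction? I keep the order. The geometry's own level has a reaction energy in electronic energy between the separate, relaxed molecules of the two sides at B3LYP-D3(BJ)/def2-SVP in the gas phase that comes to -27.8 kcal/mol. The calculation finds a reaction energy in electronic energy between the separate, relaxed molecules of the two sides at PBE0-D3(BJ)/def2-SVP//B3LYP-D3(BJ)/def2-SVP in the gas phase that comes to -36.4 kcal/mol. Then I have a reaction energy in electronic energy between the separate, relaxed molecules of the two sides at PBE0-D3(BJ)/def2-TZVP//B3LYP-D3(BJ)/def2-SVP in the gas phase that comes to -31.5 kcal/mol. There follows a reaction energy in electronic energy between the separate, relaxed molecules of the two sides at M06-2X/def2-TZVP//B3LYP-D3(BJ)/def2-SVP in the gas phase that comes to -28.9 kcal/mol. The final entry is a reaction energy in electronic energy between the separate, relaxed molecules of the two sides at ωB97M-V/def2-TZVP//B3LYP-D3(BJ)/def2-SVP in the gas phase that comes to -28.5 kcal/mol.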